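`[H]/N=[C:5](\[NH-:3])[N@@+:9]1(N)C[C:7]1=C`

The forecaster thought first of opposite charges sitting close by: an anionic nitrogen, N3, and a quaternized ring nitrogen, N9, both attached to the same carbon, C5. Worth drawing it out before going on. The reactant is `[H]/N=[C:5](\[NH-:3])[N@@+:9]1(N)C[C:7]1=C`. N9 carries the formal positive charge, an amino group, and belongs to a three-membered ring made of N9, a methylene carbon and C7. C7 bears the exocyclic methylene group. N3 carries the formal negative charge and hangs on C5, which also has the imine nitrogen. The product is `[H]/N=[C:5]1\[NH:3][C:7](=C)C[N:9]1N`, with no formal charges drawn.

What has to happen, read straight off the drawings: N3-C7 forms and N9-C7 breaks. The three-membered ring opens and a five-membered ring closes, running through C5, N3, C7, the methylene carbon and N9. The reacting atoms N3, C5, N9 and C7 make up a ring of four atoms at the transition state.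

Now the forecast. The forecaster reasoned that the small ring with a positive nitrogen should have a weak ring bond to C7. It reasoned that the exocyclic methylene should make C7 a ready target for the anion. The nucleophile was thought to sit so close to C7 that the attraction of the charges in the gas phase should pull the two ends toward each other with almost no cost. The forecaster argued that the main cost should be geometric, since N3 is tied through C5 to N9 and could not come at C7 along the ideal backside line. It reasoned that the small ring would have to distort so that the new bond could form at an angle. From this, and from the partial planar character at C7, the forecaster expected a real barrier but not a high one. The forecaster judged that opening the ring and cancelling the charges should release a lot of energy, so it expected an early transition state. The forming bond should then still be long, and the breaking bond should be only a little stretched from its ring value.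

On to the calculation, geometry first. For the breaking bond the calculation gives N9-C7 at 1.44 Å at the reactant end of the path. At the saddle point it gives N3-C7 at 2.01 Å and N9-C7 at 1.67 Å at the transition state. The new bond ends up as N3-C7 at 1.39 Å at the product end of the path. The saddle point has a single imaginary frequency of 590i cm-1, and N3-C7 makes up 53% of the stretching of the two forming and breaking bonds in the imaginary mode.

Note on definitions: by bond order is meant the Wiberg bond order in the IAO basis, by charge the IAO charge, at B3LYP-D3(BJ)/def2-SVP. The calculation finds that N3-C7 has made 35% of its change in bond order at the transition state, and that N9-C7 has made 34% of its change in bond order. The two bonds from C5 are drawn single on both sides, and for them the calculation gives an N3-C5 bond order of 1.36 and an N9-C5 bond order of 0.86. For the charges, the calculation puts -0.65 e on N3 at the reactant end of the path and -0.54 e on N3 at the transition state. As for the course of the path, the path runs in one stage.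

Now energies. Convention for these notes: unless something else is named, an energy here is an electronic energy at M06-2X/def2-TZVP on geometries from B3LYP-D3(BJ)/def2-SVP in the gas phase, and a barrier is counted from the minimum at the reactant end of the path. The calculation gives a reaction energy of -70.3 kcal/mol in electronic energy between the minima at the two ends of the path at M06-2X/def2-TZVP//B3LYP-D3(BJ)/def2-SVP in the gas phase. For the climb, according to the calculation, on this one geometry the barrier in electronic energy above the minimum at the reactant end of the path in the gas phase comes to 22.6 kcal/mol at B3LYP-D3(BJ)/def2-SVP, 24.3 kcal/mol at ωB97M-V/def2-TZVP and 26.4 kcal/mol at M06-2X/def2-TZVP.

Verdicts, item by item. On the position of the saddle point: the blind forecast that the transition state would be early holds: the transition state is early. On the forming bond: the blind forecast of 2.10 Å for N3-C7 at the transition state came out 0.09 Å too long, which counts as a hit. On the breaking bond: the forecast of 1.72 Å for N9-C7 came out 0.05 Å too long, which counts as a hit. On the barrier: the blind forecast of 13.0 kcal/mol for the barrier in electronic energy above the minimum at the reactant end of the path at M06-2X/def2-TZVP//B3LYP-D3(BJ)/def2-SVP in the gas phase came out 13.4 kcal/mol too low.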